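`C[C:4](C)([O:5]N)[C:2](O)=[O:1]`

Look at the ring of reacting atoms at the saddle point: C2, O1, C4 and O5, a ring of four atoms. All the bonds that change lie among these four. Here is the reaction with its labels: `C[C:4](C)([O:5]N)[C:2](O)=[O:1]>>C[C:4]1(C)[O:1][C:2]1(O)[O:5]N`.

What do you read off the starting structure `C[C:4](C)([O:5]N)[C:2](O)=[O:1]`? C4 carries two methyl groups, the oxygen O5 with its amino group, and the carboxyl carbon C2. C2 holds a hydroxyl group and the carbonyl oxygen O1. Now turn to the product `C[C:4]1(C)[O:1][C:2]1(O)[O:5]N`. O5 has left C4 and sits on C2, while O1 bridges C2 and C4. In bonds: C4-O5 breaks, C2-O5 forms, C4-O1 forms, and C2-O1 drops to a single bond. C2 and C4 stay joined throughout, so the product holds a ring of three atoms as drawn.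

Where do the geometries come from? The saddle point and the minima on both sides of it were optimised at B3LYP-D3(BJ)/def2-SVP, and every other level here is a single point on those geometries. That leaves you with two questions. How high is the barrier for this exchange of places? And how much does the answer depend on the level you ask?

One convention before any energy: unless something else is named, an energy here is an electronic energy at B3LYP-D3(BJ)/def2-SVP in the gas phase, and a barrier is counted from the minimum at the reactant end of the path.

Start with the geometry's own level, where the climb to the saddle point comes out as a 67.2 kcal/mol barrier in electronic energy above the minimum at the reactant end of the path at B3LYP-D3(BJ)/def2-SVP in the gas phase. Take away the dispersion term, and you find a 66.3 kcal/mol barrier in electronic energy above the minimum at the reactant end of the path at B3LYP/def2-SVP//B3LYP-D3(BJ)/def2-SVP in the gas phase. The next level in the series yields a 74.5 kcal/mol barrier in electronic energy above the minimum at the reactant end of the path at M06-2X/def2-TZVP//B3LYP-D3(BJ)/def2-SVP in the gas phase. From the remaining one you get a 71.3 kcal/mol barrier in electronic energy above the minimum at the reactant end of the path at ωB97M-V/def2-TZVP//B3LYP-D3(BJ)/def2-SVP in the gas phase.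

What about the two ends of the path? At the geometry's own level the calculation finds a reaction energy in electronic energy between the minima at the two ends of the path at B3LYP-D3(BJ)/def2-SVP in the gas phase that comes to 28.9 kcal/mol. The same geometries also give a reaction energy in electronic energy between the minima at the two ends of the path at B3LYP/def2-SVP//B3LYP-D3(BJ)/def2-SVP in the gas phase that comes to 27.7 kcal/mol. Then comes a reaction energy in electronic energy between the minima at the two ends of the path at M06-2X/def2-TZVP//B3LYP-D3(BJ)/def2-SVP in the gas phase that comes to 24.5 kcal/mol. And you close that series with a reaction energy in electronic energy between the minima at the two ends of the path at ωB97M-V/def2-TZVP//B3LYP-D3(BJ)/def2-SVP in the gas phase that comes to 26.2 kcal/mol.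

Now set each barrier against that of the geometry's own level, in the same order. As for dispersion, at B3LYP-D3(BJ)/def2-SVP, in electronic energy, the D3(BJ) dispersion term moves the barrier, counted from the minimum at the reactant end of the path, by 0.9 kcal/mol, which counts as about the same. Going from B3LYP-D3(BJ)/def2-SVP to M06-2X/def2-TZVP//B3LYP-D3(BJ)/def2-SVP, in electronic energy in the gas phase, raises the barrier, counted from the minimum at the reactant end of the path, by 7.3 kcal/mol. Going from B3LYP-D3(BJ)/def2-SVP to ωB97M-V/def2-TZVP//B3LYP-D3(BJ)/def2-SVP, in electronic energy in the gas phase, raises the barrier, counted from the minimum at the reactant end of the path, by 4.1 kcal/mol.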